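I begin with the drawing. The trifluoromethyl member is `Br[C:8]#[N+:9][O-:1].C[C:4](C(F)(F)F)=[CH2:7]>>C[C@@:4]1(C(F)(F)F)[O:1][N:9]=[C:8](Br)[CH2:7]1`. The acetyl member is `Br[C:8]#[N+:9][O-:1].CC(=O)[C:4](C)=[CH2:7]>>CC(=O)[C@@:4]1(C)[O:1][N:9]=[C:8](Br)[CH2:7]1`. Both start from the nitrile oxide `[O-:1][N+:9]#[C:8]Br`. Bromine sits on C8. O1 stands at the other end of that chain, past N9. In each alkene C7 is a bare methylene end. C4 carries a methyl group and one further group. That further group is the one change: acetyl in one member, trifluoromethyl in the other. It sits directly on C4, an atom that takes on a new bond. Two bonds form, C8-C7 and O1-C4, and a ring of five atoms closes.

What should the change do? The forecaster expected both groups to pull density out of the double bond. It reasoned that the acetyl group would be conjugated with that bond. It thought the acetyl group would also polarize the alkene toward C7. The forecaster assumed the trifluoromethyl group would act only inductively. It expected the loss of conjugation at C4 to eat into the acetyl gain. The forecaster concluded that the acetyl member would have the lower barrier. It also guessed a size for the gap.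

Unless something else is named, an energy here is an electronic energy at ωB97M-V/def2-TZVP on geometries from B3LYP-D3(BJ)/def2-SVP in the gas phase and a barrier is counted from the separated molecules. On the order of the two members, the blind forecast that the acetyl member would have the lower barrier holds: the barrier in electronic energy above the separated molecules at ωB97M-V/def2-TZVP//B3LYP-D3(BJ)/def2-SVP in the gas phase for the acetyl member, 8.0 kcal/mol, is lower than that for the trifluoromethyl member, 10.0 kcal/mol. The blind forecast of 2.0 kcal/mol for the gap by which the acetyl member would lie below the other, both barriers taken in electronic energy above the separated molecules at ωB97M-V/def2-TZVP//B3LYP-D3(BJ)/def2-SVP in the gas phase, came out exactly right, which counts as a hit. In the calculation, the barrier in electronic energy above the separated molecules at ωB97M-V/def2-TZVP//B3LYP-D3(BJ)/def2-SVP in the gas phase of the trifluoromethyl member lies 2.0 kcal/mol above that of the acetyl member.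

Now I go to each transition state. Bond orders are Wiberg bond orders in the IAO basis and charges are IAO charges, at B3LYP-D3(BJ)/def2-SVP. The acetyl member has an s-cis transition state. The varied group stands on C4, and the new bond O1-C4 closes there. The other new bond is C8-C7, at the methylene end. I ask how far each has come and what charge each reacting atom carries. The two members are about the same in the mean share of their change in bond order that the two forming bonds have made, the charge on C8, the charge on O1 and the charge on C4, all at the transition state. I commit to that and move to the atom it leaves out. That atom is C7. The acetyl member shows C7 with a charge of -0.27 e at the transition state of the acetyl member, and the trifluoromethyl member shows C7 with a charge of -0.29 e at the transition state of the trifluoromethyl member.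

Next I ask how evenly the two bonds change. The synchronicity at the transition state of the trifluoromethyl member, 0.83, is larger than that at the transition state of the acetyl member, 0.73. Where on the path do the two transition states stand? The transition state is early in both members. Then the end of the step. The reaction energy in electronic energy between the separate, relaxed molecules of the two sides at ωB97M-V/def2-TZVP//B3LYP-D3(BJ)/def2-SVP in the gas phase for the acetyl member, -58.8 kcal/mol, and that for the trifluoromethyl member, -59.0 kcal/mol, are about the same. One last pair of barriers remains: the barrier in electronic energy above the separated molecules at B3LYP-D3(BJ)/def2-SVP in the gas phase for the trifluoromethyl member, 5.1 kcal/mol, is higher than that for the acetyl member, 2.7 kcal/mol.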